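Which bonds change in this step? `C[C@@]12CCC([C@@](C)(O)CO)=C[C@]1([C:1](C)=[O:5])[C@H](O)CC2.[RuH2:4]<-1<-2(<-[NH:6](CC[P]1(C(C)C)C(C)C)CC[P]2(C(C)C)C(C)C)<-[C-]#[O+]>>C[C@@]12CCC([C@@](C)(O)CO)=C[C@]1([C@@H:1](C)[O-:5])[C@H](O)CC2.[RuH+:4]<-1<-2(<-[C-]#[O+])<-[P](CC[NH:6]2CC[P]1(C(C)C)C(C)C)(C(C)C)C(C)C`. As the drawing has it, C1-H4 forms while Ru4-H4 breaks. What happens here is a hydride transfer from ruthenium to a carbonyl carbon, which gives an ion pair. What sits on the metal? At the start Ru4 holds carbon monoxide and an amine pincer with two diisopropylphosphino arms. Alongside H4, you will find another hydride on Ru4, and N6 bears H6. Now look at the ketone: C1 carries a methyl group and O5, and it joins a fully substituted ring carbon. Energies and coordinates rest on the neural network potential OrbMol v2. At the start the two drawn molecules make up one complex.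

The forecaster was given the structures, the type of step, the method and a remark on the start, and no number. The forecaster reasoned that the two hydrides on the metal opposed each other strongly, which left H4 very hydridic and loosely held, with the carbon monoxide offsetting this only in part. It judged C1 a modest electrophile, given its methyl group and crowded quaternary neighbour, and it expected the isopropyl groups on the phosphorus arms to hinder the approach somewhat. It looked for the key help from H6, which it expected to hydrogen-bond to O5, polarise the carbonyl and hold the substrate in an outer-sphere arrangement, while the nearby ring hydroxyl could add a second donor as charge built on O5. It reasoned that separating charge cost energy, but that the alkoxide stayed tightly paired with the cationic metal fragment, and it therefore expected a mildly uphill step rather than a strongly uphill one. It judged the barrier modest, as hydride transfers of this type were easy, although hindrance and charge separation added some cost. It also reasoned that an uphill step called for a somewhat late saddle point, with Ru4-H4 stretched along the way.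

Now turn to the calculation, and first to its geometries. No bond lengths are given for the start and the end, as too few were checked. What, then, does the transition state look like? C1-H4 is 1.57 Å at the saddle, and the guess for C1-H4 at the transition state, 1.55 Å, turned out 0.02 Å too short. Ru4-H4 measures 1.82 Å at the saddle point, and the forecast of 1.82 Å for Ru4-H4 in the transition state met the computed value. At the saddle point O5···H6 measures 1.90 Å, and N6-H6 is 1.03 Å at the transition state. O5-C1 stands at 1.26 Å at the saddle, and at the transition state Ru4-N6 stands at 2.20 Å. The angle Ru4-H4-C1 measures 137° in the transition state, and at the transition state the angle N6-H6-O5 comes to 150°.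

Where do the partners end up? H6 stays on N6, and at the end it holds O5 in an ion pair, and its own move was not followed. At the end H4 still bridges to Ru4, although the drawing gives no bond.

And what does the step cost you in energy? OrbMol v2 aims to copy ωB97M-V/def2-TZVPD, and a small network taught at that level on like steps corrected the electronic energies. Zero-point energy is not part of the electronic energies, and a hydrogen moves in this step. The measure is gas-phase electronic energy, from the starting form. The path crosses a saddle point 16.2 kcal/mol above the start. The start is one located arrangement of the partners, in one conformer, which need not be the lowest. The step ends 13.6 kcal/mol above its start. The forecast of 11.0 kcal/mol for the barrier came out 5.2 kcal/mol too low, and the guess of 6.0 kcal/mol for the end minus the start came out 7.6 kcal/mol too low. In one direction, forward or back, the barrier lies near the error of the method.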